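Where does the acetyl group go in this cyclopentadiene, which bonds change, and how does the barrier of the step depend on the calculation?

Start with the groups as drawn in `C[C:3](=O)[C@@:2]1(C)[CH:9]=[CH:6][C:8](c2ccc(Cl)cc2)=[CH:5]1>>C[C:3](=O)[C@H:5]1[C:2](C)=[CH:9][CH:6]=[C:8]1c1ccc(Cl)cc1`. C2 carries the acetyl group and a methyl group, and C5, its neighbour in the ring, carries one hydrogen. The step drawn here, read from left to right, is a [1,5]-sigmatropic shift of an acyl group around a cyclopentadiene ring.

Now read the reactant in full. Its five-membered ring runs C2, C9, C6, C8, C5 and back to C2. Double bonds are drawn between C6 and C9 and between C5 and C8. C2 has four carbon neighbours and is a stereocentre: C9, C5, its methyl carbon and C3, the carbonyl carbon of the acetyl group. C3 is also bonded to the carbonyl oxygen and to the acetyl group's own methyl carbon, and those two bonds are drawn unchanged on both sides. C8 carries the para-chlorophenyl group. C5, C6 and C9 each carry one hydrogen.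

Two single bonds are exchanged at C3: C3-C2 breaks and C3-C5 forms, so the acetyl group passes from C2 to C5. The ring bonds change in the same step. C2-C9 rises to a double bond, and C8-C6 rises to a double bond. C5-C8 drops to a single bond, and C6-C9 drops to a single bond.

In the product, C5 is the saturated ring carbon and the new stereocentre, bearing the acetyl group and its hydrogen. C2 bears the methyl group and now belongs to a double bond.

Both barriers are electronic energies in the gas phase, counted from the reactant at its lowest located minimum, on geometries from B3LYP-D3(BJ)/def2-SVP. From M06-2X/def2-TZVP to ωB97M-V/def2-TZVP this step's barrier goes from 18.7 kcal/mol to 20.7 kcal/mol: by +2.0 kcal/mol. Over 60 steps of the class, computed alike, that change has a median of +1.5 kcal/mol; its middle eight tenths run from +1.1 kcal/mol to +1.9 kcal/mol: this step lies over the upper end of that span. Add the class's median to a barrier at M06-2X/def2-TZVP: in eight of ten or more of these steps the sum lay within 0.4 kcal/mol of the barrier at ωB97M-V/def2-TZVP; on a next step of the class allow for as much. Tried on this step: 20.2 kcal/mol expected, 20.7 kcal/mol found at ωB97M-V/def2-TZVP: off by 0.5 kcal/mol, outside the allowance.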